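I start with what the two paths share. Both leave from one molecule, `c1ccc([C:2]2=[N:3][C@H:6](c3ccccc3)[CH2:7]2)cc1`. I read its ring atom by atom. C2, N3, C6 and C7 make a four-membered ring. C2 and N3 are joined by a double bond. C2 carries a phenyl group. C6 carries a phenyl group and a hydrogen. C7 is a methylene carbon.

Now the change itself. I write it out for the E-imine path: `c1ccc([C:2]2=[N:3][C@H:6](c3ccccc3)[CH2:7]2)cc1>>c1ccc([C:2](/[N:3]=[CH:6]/c2ccccc2)=[CH2:7])cc1`. The ring opens. C7-C6 breaks. C7-C2 rises to a double bond. N3-C6 rises to a double bond. C2-N3 drops to a single bond. I check the same four bonds on the Z-imine path, and the list is identical.

So the bonds cannot tell me the fork. The names do. The open chain has a new double bond between N3 and C6, and that double bond has two possible arrangements. The E-imine path ends in `C=C(/N=C/c1ccccc1)c1ccccc1`. The Z-imine path ends in `C=C(/N=C\c1ccccc1)c1ccccc1`. I compare the two strings. They differ at that one double bond and nowhere else.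

That leaves me with open questions. What does each transition state look like at the atom where the arrangements part? How high is each barrier from the shared zero? Where does each chain end up relative to the ring? I take them one at a time.

I fix my terms for the structures: charges are IAO charges and bond orders are Wiberg bond orders in the IAO basis, at B3LYP-D3(BJ)/def2-SVP. C6 is my atom to watch. It holds the phenyl group whose arrangement names the path. The E-imine saddle point has a charge of 0.04 e on C6 at the E-imine transition state. Its Z-imine counterpart has a charge of 0.06 e on C6 at the Z-imine transition state.

Next come the energies. The level is ωB97M-V/def2-TZVP//B3LYP-D3(BJ)/def2-SVP in the gas phase and the energies are given in electronic energy, unless something else is named; a barrier is counted from the reactant at its lowest located minimum. How high are the two barriers? In the calculation, going from the E-imine path to the Z-imine path raises the barrier in electronic energy above the reactant at its lowest located minimum at ωB97M-V/def2-TZVP//B3LYP-D3(BJ)/def2-SVP in the gas phase by 8.7 kcal/mol, from 30.9 kcal/mol to 39.6 kcal/mol. For the verdict, the E-imine path is favoured over the Z-imine path, of the paths computed.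

What sets the two saddle points apart? I start with their place along the path. The transition state is central in both paths. I move on to the breaking ring bond and to the methylene carbon. The two paths are about the same in the share of its change in bond order that C7-C6 has made and the charge on C7, all at the transition state. I note that and keep going.

My remaining question concerns the two ends, the chain against the ring. The reaction energy in electronic energy between the separate, relaxed molecules of the two sides at ωB97M-V/def2-TZVP//B3LYP-D3(BJ)/def2-SVP in the gas phase on the E-imine path, -2.9 kcal/mol, is lower than that on the Z-imine path, 1.8 kcal/mol.

One more pair of barriers belongs here, from the calculation that gave the structures. The barrier in electronic energy above the reactant at its lowest located minimum at B3LYP-D3(BJ)/def2-SVP in the gas phase on the Z-imine path, 34.9 kcal/mol, is higher than that on the E-imine path, 26.8 kcal/mol.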